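What can be said about this barrier before anything is computed for this molecule? The drawings come before the numbers. The reactant is `N#C[C@@H](N)CCO`, and with labels it reads `N#C[C@H:6](CCO)[NH2:8]`. C6 carries four things: a cyano group, a hydroxyethyl chain, the hydrogen H6 and the amino nitrogen N8. The product is `N#C[C-:6]([NH3+:8])CCO`, drawn with a negative formal charge on C6 and a positive one on N8. What has to happen between the two drawings? C6-H6 breaks. N8-H6 forms. C6 and N8 are bonded to one another in both drawings, so the hydrogen moves between neighbours, and the reacting atoms C6, N8 and H6 close a ring of three atoms at the transition state.

Which other reactions may be consulted, and by what right are they grouped with this one? The class is defined by the bonds that form and break (N8-H6 forms, and C6-H6 breaks), by one reactant molecule and by the data set of Grambow, Pattanaik and Green, computed anew at B3LYP-D3(BJ)/def2-SVP; nothing else is shared by rule. The numbers of the class are counted over 52 of the reactions of this class from the data set of Grambow, Pattanaik and Green that we have computed anew, drawn by lot, each with a path of our own that joins its two ends.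

Before a height can be quoted, what does an energy mean in this text? The convention is this: energies are given in electronic energy at ωB97M-V/def2-TZVP//B3LYP-D3(BJ)/def2-SVP in the gas phase, unless something else is named, and a barrier is counted from the minimum at the reactant end of the path. How high do the barriers of the sample lie, then? The middle of the distribution is a median barrier of the class of 75.6 kcal/mol in electronic energy above the minimum at the reactant end of the path. How wide is the spread around it? At one edge stands a 10th-percentile barrier of the class of 64.9 kcal/mol. At the other edge stands a 90th-percentile barrier of the class of 88.3 kcal/mol. The median is not this reaction's barrier; it is a place to start from.

What does that starting place give for the present molecule, and how good was it? Here the class card's estimate of 75.3 kcal/mol for the barrier in electronic energy above the minimum at the reactant end of the path at ωB97M-V/def2-TZVP//B3LYP-D3(BJ)/def2-SVP in the gas phase, made without this reaction, came out 0.8 kcal/mol too low. One miss says nothing about the method at large, so how does the same procedure perform over the whole sample? The count gives a mean absolute error of 8.9 kcal/mol for the card's own estimate of the barrier in electronic energy (the median of the other members), each member left out in turn.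

Now the molecule itself. How high is its own saddle point? The calculation finds a barrier of 76.1 kcal/mol in electronic energy above the minimum at the reactant end of the path at ωB97M-V/def2-TZVP//B3LYP-D3(BJ)/def2-SVP in the gas phase. Where does the charge-separated product lie? The path ends with a reaction energy of 46.9 kcal/mol in electronic energy between the minima at the two ends of the path at ωB97M-V/def2-TZVP//B3LYP-D3(BJ)/def2-SVP in the gas phase. For comparison, the sample has a median reaction energy of the class of 51.0 kcal/mol in electronic energy. Where along the path does the saddle point sit? In the computed path, the transition state is late.

Can the geometry be estimated in the same manner as the energy? The sample supplies a median N8-H6 length of 1.18 Å at the transition states of the class, and for the other bond a 90th-percentile C6-H6 length of 1.57 Å. For the forming bond, the class card's estimate of 1.18 Å for N8-H6 at the transition state, made without this reaction, came out 0.03 Å too long. For the breaking bond, the class card's estimate of 1.39 Å for C6-H6 at the transition state, made without this reaction, came out 0.03 Å too short. The optimised saddle point of this reaction has N8-H6 at 1.15 Å and C6-H6 at 1.42 Å at the transition state.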